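The bonds to make and break can be read off the drawing: `CCC(=O)[N-:1][N+:4](C)=[CH2:3].FC(F)(F)C[C:9]#[CH:2]>>CCC(=O)[N:1]1[N:4](C)[CH2:3][CH:2]=[C:9]1CC(F)(F)F`. As drawn, from left to right, this step is a 1,3-dipolar cycloaddition of an azomethine imine to an alkyne.

Two bonds have to be made, C3-C2 and N1-C9, and no bond is broken outright. C3-N4 drops to a single bond. C2-C9 is a triple bond on the left and a double bond on the right.

The left side holds two molecules. The azomethine imine is an open chain of N1, N4 and C3. N1 carries a formal negative charge and a propanoyl group, attached through the carbonyl carbon. N4 carries a formal positive charge and a methyl group, and C3 is a methylene end with two hydrogens. The alkyne is terminal: C2 bears one hydrogen, and C9 bears a trifluoroethyl group, whose methylene carbon is the one attached to C9.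

The right side holds a single neutral molecule with a five-membered ring, and two of the ring members are adjacent nitrogens. The formal charges on N1 and N4 are gone. The new bond C3-C2 joins the methylene end of the azomethine imine to the terminal alkyne carbon. The new bond N1-C9 joins the nitrogen with the propanoyl group to the alkyne carbon with the trifluoroethyl group. N1 now has three single bonds, to the carbonyl carbon, N4 and C9.

Each reaction energy is taken between the separate, relaxed molecules of the two sides; one set of geometries, optimised at B3LYP-D3(BJ)/def2-SVP, serves both levels; all energies are electronic energies in the gas phase. For this step the calculation gives a reaction energy of -58.2 kcal/mol at B3LYP/def2-SVP and of -66.7 kcal/mol at B3LYP-D3(BJ)/def2-SVP: a shift of -8.5 kcal/mol. Over 448 counted steps of this class, the shift has its median at -8.1 kcal/mol; -9.6 kcal/mol to -6.9 kcal/mol holds eight of ten; this step is among those counted and lies inside that span. For a further step of this class, the estimate of the reaction energy at B3LYP-D3(BJ)/def2-SVP is the value at B3LYP/def2-SVP less 8.1 kcal/mol, usually to within 1.5 kcal/mol (how far that span reaches from its median); that margin is on the change of level alone. On this step: -58.2 kcal/mol less 8.1 kcal/mol gives -66.3 kcal/mol, where B3LYP-D3(BJ)/def2-SVP gives -66.7 kcal/mol; the difference, 0.4 kcal/mol, is inside the margin; if the 8.1 kcal/mol is left out, the gap comes to 8.5 kcal/mol.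

How often such an estimate holds was counted on some computed cases of the class; for further cases it may hold less often.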